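`COC(=O)C[N+:7](=[CH2:3])[O-:6].CC[C:9](C)=[CH2:2]`

Look at one thing only today: the group on N7. In `COC(=O)C[N+:7](=[CH2:3])[O-:6]` that group is (methoxycarbonyl)methyl, in `C=CC[N+:7](=[CH2:3])[O-:6]` it is allyl, and nothing else in the two dipoles differs. The alkene `CC[C:9](C)=[CH2:2]` is the same in both reactions.

Write out the reaction of the (methoxycarbonyl)methyl member and you have `COC(=O)C[N+:7](=[CH2:3])[O-:6].CC[C:9](C)=[CH2:2]>>CC[C@@:9]1(C)[O:6][N:7](CC(=O)OC)[CH2:3][CH2:2]1`. Which bonds are at stake? C3-C2 forms and O6-C9 forms, and the atoms C3, C2, C9, O6 and N7 close into a five-membered ring. C3-N7 drops to a single bond, and so does C2-C9.

Where does the change sit relative to all this? N7 carries the group and makes no new bond itself. Its two neighbours in the dipole, C3 and O6, each gain one. You see, then, that the group stands on the atom between the two reacting ends of the dipole.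

That leaves you with some open questions. How high is the barrier with each group? What happens to each of the two forming bonds at the transition state? What charge do the reacting atoms carry? And where does each reaction end?

Now the energies. The setting, unless another is named: electronic energy, ωB97M-V/def2-TZVP//B3LYP-D3(BJ)/def2-SVP, the gas phase, with a barrier measured from the separated molecules. The members are compared by their endo transition states, and the exo ones are left out. Put the two dipoles side by side and you find that going from the allyl member to the (methoxycarbonyl)methyl member lowers the barrier in electronic energy above the separated molecules at ωB97M-V/def2-TZVP//B3LYP-D3(BJ)/def2-SVP in the gas phase by 2.6 kcal/mol, from 13.9 kcal/mol to 11.3 kcal/mol.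

Next, open up each transition state. The bond orders are of Wiberg's kind, in the IAO basis and the charges are IAO charges, at B3LYP-D3(BJ)/def2-SVP. How far has each reaction come at this point? The transition state is early in both members.

Start with the carbon-carbon bond, the one that C3 makes to the methylene end of the alkene, C2. How long is it in each member? In the optimised structures, C3-C2 at the transition state of the allyl member, 2.16 Å, is shorter than that bond at the transition state of the (methoxycarbonyl)methyl member, 2.20 Å. Now turn to the other new bond, from O6 to the substituted alkene carbon C9. What do you find there? O6-C9 at the transition state of the (methoxycarbonyl)methyl member, 2.22 Å, is longer than that bond at the transition state of the allyl member, 2.18 Å.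

And the four atoms that take on the new bonds, C3, O6, C2 and C9: what charge do they carry? The two members are about the same in the charge on C3, the charge on O6, the charge on C2 and the charge on C9, all at the transition state.

Where does each reaction end? Once the ring is closed, the reaction energy in electronic energy between the separate, relaxed molecules of the two sides at ωB97M-V/def2-TZVP//B3LYP-D3(BJ)/def2-SVP in the gas phase for the allyl member, -36.8 kcal/mol, is higher than that for the (methoxycarbonyl)methyl member, -39.4 kcal/mol.

One last question for you: how far does the effect on the barrier hang on the method? The barrier in electronic energy above the separated molecules at B3LYP-D3(BJ)/def2-SVP in the gas phase for the allyl member, 8.0 kcal/mol, is higher than that for the (methoxycarbonyl)methyl member, 5.5 kcal/mol.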